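The ring of atoms in which the bonds change has to be read from the reaction as drawn: `O=[CH:8][NH:1]N[C:2](=O)[OH:9]>>O=[CH:8][OH:9].O=[C:2]1N[NH:1]1`. The class of this step gathers steps that start from one molecule, drawn from two public data sets and recomputed at one level, in each of which, as here, a carbon-nitrogen bond forms, a carbon-oxygen bond forms, a carbon-nitrogen bond breaks and a carbon-oxygen bond breaks. In the steps of one class the same bonds change and the same ones share an atom; the members have at most 9 non-hydrogen atoms.

At the saddle point, N1, C2, O9 and C8 form a ring of four atoms. The starting molecule `O=[CH:8][NH:1]N[C:2](=O)[OH:9]` is an open chain of seven non-hydrogen atoms, built around two nitrogens joined to each other, with a carbonyl carbon at each end. C8 is the formyl carbon: it bears a hydrogen and a double-bonded oxygen, and it is joined to N1. N1 bears a hydrogen and is joined to the unlabelled nitrogen, which bears a hydrogen of its own and is joined to C2. C2 bears a double-bonded oxygen and the hydroxyl oxygen O9, and O9 bears a hydrogen. N1-C8 breaks and C2-O9 breaks. N1-C2 forms and C8-O9 forms. Each of the four bonds has a carbonyl carbon at one end. One molecule gives two. In `O=[CH:8][OH:9]`, formic acid, C8 now bears the hydroxyl oxygen O9 in place of N1. New in `O=[C:2]1N[NH:1]1` is a three-membered ring of C2, N1 and the unlabelled nitrogen, in which C2 is the carbonyl carbon and is bonded to both nitrogens.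

B3LYP-D3(BJ)/def2-SVP, gas phase, for energies, geometries and harmonic frequencies alike; in this class one molecule passes through the saddle point, and both barriers count from the minimum at the reactant end of the path. To the electronic barrier is added the change in zero-point energy, the energy that a molecule's vibrations keep even at absolute zero. A correction of -2.6 kcal/mol leads from this step's barrier of 93.4 kcal/mol in electronic energy to 90.8 kcal/mol with zero-point energy. 104 steps counted for the class: a median correction of -4.0 kcal/mol, four in five between -4.6 kcal/mol and -2.8 kcal/mol; this step's correction lies over that range. For a further step of the class: its electronic barrier less 4.0 kcal/mol, margin 1.2 kcal/mol: enough in at least four of five counted steps. Here: 93.4 kcal/mol less 4.0 kcal/mol leaves 89.4 kcal/mol, against 90.8 kcal/mol computed: 1.4 kcal/mol apart, outside the margin.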